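Which bonds have to be made and broken in `CC(=O)N(C)[C:9]1=[CH:8][CH:1]=[CH:4][C@H:6]1[SiH:3](C)C>>CC(=O)N(C)[C@:9]1([SiH:3](C)C)[CH:8]=[CH:1][CH:4]=[CH:6]1`, and what barrier does the calculation give for that change? The step drawn here, read from left to right, is a [1,5]-sigmatropic shift of a silyl group around a cyclopentadiene ring. The bond to be made is Si3-C9, and the bond to be broken is Si3-C6. Si3 is bonded to C6 on the left of the arrow and to C9 on the right, and C6 and C9 are neighbours in the ring. The reactant is a five-membered carbon ring: from C9 the atoms run C8, C1, C4, C6 and back to C9. Its two double bonds are C9-C8 and C1-C4, and C8-C1 and C6-C4 are single bonds. C6 is the one saturated ring carbon, and it bears a hydrogen and Si3. Si3 bears two methyl groups and a hydrogen of its own, on both sides of the arrow. C9 bears no hydrogen; its substituent is an amide nitrogen, which carries a methyl group and an acetyl group. C8, C1 and C4 each bear one hydrogen. Four ring bonds change their order in the same step. C6-C4 rises to a double bond and C8-C1 rises to a double bond. C9-C8 drops to a single bond and C1-C4 drops to a single bond. The amide group and the hydrogens on the ring stay on their atoms. What is new in the product is C9, a saturated ring carbon that bears both the amide nitrogen and Si3, and C6, a doubly bonded ring carbon that keeps its hydrogen. Counted from the reactant at its lowest located minimum: electronic energies, gas phase, geometries from B3LYP-D3(BJ)/def2-SVP throughout. The barrier of this step: 17.1 kcal/mol at B3LYP-D3(BJ)/def2-SVP; 17.7 kcal/mol at B3LYP-D3(BJ)/def2-TZVP; the move, +0.6 kcal/mol. The 212 steps of its class computed alike show -0.1 kcal/mol in the median for that change, eight of ten between -0.5 kcal/mol and +0.3 kcal/mol: this step lies over the upper end of that span. Between B3LYP-D3(BJ)/def2-SVP and B3LYP-D3(BJ)/def2-TZVP the class's median move is small, -0.1 kcal/mol: on a next step of this class computed alike it is the allowance that counts: 0.4 kcal/mol around the barrier at B3LYP-D3(BJ)/def2-SVP with the median added, as in eight of ten or more of these steps. For this step the sum did not come within the allowance: 17.0 kcal/mol, 0.7 kcal/mol from its barrier at B3LYP-D3(BJ)/def2-TZVP.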